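`C[C:2](=[O:1])/[CH:9]=[C:8](/c1cccc(F)c1)[CH3:5]`

Two bonds to keep track of: H5-O1 forms and H5-C5 breaks in `C[C:2](=[O:1])/[CH:9]=[C:8](/c1cccc(F)c1)[CH3:5]>>C/[C:2]([OH:1])=[CH:9]/[C:8](c1cccc(F)c1)=[CH2:5]`. The step drawn here, read from left to right, is a [1,5] sigmatropic shift of hydrogen from a methyl group, cis to the carbonyl group, to the oxygen of an enone or enal, giving a dienol. The left side is a methyl ketone with a carbon-carbon double bond next to the carbonyl group. C2 holds the carbonyl oxygen O1, a methyl group and C9. C9 holds one hydrogen and is double-bonded to C8. C8 holds C5 and a phenyl group with fluorine at a meta position. C5 is the methyl carbon that gives up H5, and it keeps two hydrogens as a methylene end. H5 passes from C5 to O1, the two ends of the chain C5, C8, C9, C2, O1, and O1 ends up as a hydroxyl oxygen on C2. C2-O1 drops to a single bond. C9-C2 rises to a double bond. C8-C9 drops to a single bond. C5-C8 rises to a double bond. All barriers rest on electronic energies from B3LYP-D3(BJ)/def2-SVP; no structure was relaxed in a solvent model: each such model acts on the gas-phase geometries as they are; barriers are heights above the reactant at its lowest located minimum. This step's barrier is 26.3 kcal/mol in the gas phase and 27.7 kcal/mol in a conductor-like polarizable continuum model of acetonitrile; that makes a shift of +1.4 kcal/mol. With 169 steps of this class counted, eight of ten shifts lie from +0.7 kcal/mol to +1.5 kcal/mol, around a median of +1.1 kcal/mol; this step belongs to those counted and lies within that span. For a further step that belongs to this class, the barrier in the gas phase plus 1.1 kcal/mol serves as the estimate of the one in the conductor-like model of acetonitrile, in most cases within 0.4 kcal/mol, the span's greatest distance from the median; such a margin leaves the continuum model's own error aside. Taking this step as the case, 26.3 kcal/mol plus 1.1 kcal/mol is 27.4 kcal/mol, while the conductor-like model of acetonitrile gives 27.7 kcal/mol; the two lie 0.3 kcal/mol apart, inside the margin; the barrier in the gas phase, left as it is, lies 1.4 kcal/mol from the value computed in the conductor-like model of acetonitrile.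

How often such an estimate holds was counted on some computed cases of the class; for further cases it may hold less often.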